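`N#C[c:6]1[cH:1][cH:8]o[cH:9]1.C/[CH:4]=[CH:7]/[N+](=O)[O-]`

What happens to the barrier of this cycloaddition when the group on C6 of the five-membered ring is cyano in one reaction and methoxy in the other?

Start with the drawings. The ring is `N#C[c:6]1[cH:1][cH:8]o[cH:9]1` in the cyano member and `CO[c:6]1[cH:1][cH:8]o[cH:9]1` in the methoxy member, and the partner in both is `C/[CH:4]=[CH:7]/[N+](=O)[O-]`, with its nitro group on C7 and its methyl group on C4. C8 and C9 are the two ring carbons joined to the oxygen. Two bonds form, C8-C4 and C9-C7, and C1-C6 rises to a double bond, while C4-C7, C1-C8 and C6-C9 drop to single bonds. The group that varies stands on C6, an atom that forms no new bond, and C6 is joined directly to C9. In both members the approach is exo, and the reacting atoms form a ring of six atoms.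

What would one expect before seeing any number? The forecaster reasoned that the nitro group left the alkene short of electrons and that the rate would depend on how well the ring could pass density to it. The cyano group was expected to pull density out of the ring and raise the barrier. The oxygen lone pair of the methoxy group was expected to feed density into the ring and ease that transfer. The forecaster concluded that the methoxy member would have the lower barrier and put a definite size on the gap.

Energies are given in electronic energy at ωB97M-V/def2-TZVP//B3LYP-D3(BJ)/def2-SVP in the gas phase, unless something else is named, and a barrier is counted from the separated molecules. On the direction of the effect: the blind forecast that the methoxy member would have the lower barrier holds: the barrier in electronic energy above the separated molecules at ωB97M-V/def2-TZVP//B3LYP-D3(BJ)/def2-SVP in the gas phase for the cyano member, 21.8 kcal/mol, is higher than that for the methoxy member, 17.8 kcal/mol. As for the size of the gap, the blind forecast of 3.0 kcal/mol for the gap by which the methoxy member would lie below the other, both barriers taken in electronic energy above the separated molecules at ωB97M-V/def2-TZVP//B3LYP-D3(BJ)/def2-SVP in the gas phase, came out 1.0 kcal/mol too small, which counts as a hit. Read from one member to the other, the barrier in electronic energy above the separated molecules at ωB97M-V/def2-TZVP//B3LYP-D3(BJ)/def2-SVP in the gas phase of the cyano member lies 4.0 kcal/mol above that of the methoxy member.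

Now look at each transition state, one bond at a time. The bond orders are of Wiberg's kind, in the IAO basis, at B3LYP-D3(BJ)/def2-SVP. The change was made on C6, and C6 is joined to C9. The bond to ask about next is C9-C7. The share of its change in bond order that C9-C7 has made at the transition state of the cyano member, 42%, is larger than that at the transition state of the methoxy member, 35%. The other new bond starts at C8, which is reached from C6 only through C1. The two members are about the same in the mean share of their change in bond order that the two forming bonds have made and the share of its change in bond order that C8-C4 has made, all at the transition state. Within the methoxy member, C8-C4 is further along than C9-C7 at the transition state of the methoxy member.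

How evenly do the two new bonds grow? The synchronicity at the transition state of the methoxy member, 0.78, is smaller than that at the transition state of the cyano member, 0.92. And where on the path does each transition state stand? The transition state is central in both members.

Where does the step end? The reaction energy in electronic energy between the separate, relaxed molecules of the two sides at ωB97M-V/def2-TZVP//B3LYP-D3(BJ)/def2-SVP in the gas phase for the methoxy member, -19.8 kcal/mol, is lower than that for the cyano member, -12.9 kcal/mol. Now set a second pair of barriers beside the first: the barrier in electronic energy above the separated molecules at B3LYP-D3(BJ)/def2-SVP in the gas phase for the cyano member, 18.4 kcal/mol, is higher than that for the methoxy member, 14.1 kcal/mol.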